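How high is the barrier when this oxygen-bridged bicycle comes apart, and what do I allow for on a next step of its kind?

Let us take it from the drawing, `Clc1ccc([C:9]2=[CH:7][C@H:2]3O[C@@H:1]2[CH:8]=[CH:4]3)cc1>>Clc1ccc([C:9]#[CH:7])cc1.o1[cH:2][cH:4][cH:8][cH:1]1`, and begin with the para-chlorophenyl group, which sits on C9. As drawn, from left to right, this step is a retro-Diels-Alder loss of an alkyne from a 7-oxanorbornadiene to a furan.

The reactant holds a six-membered carbon ring spanned by one bridging oxygen atom. The para-chlorophenyl group is its one substituent, and the chlorine stands on that group's benzene ring, para to C9. C9 bears no hydrogen and is double-bonded to C7, which bears one hydrogen. C9 and C7 each have a single bond to a bridgehead carbon: C9 to C1, and C7 to C2. Both bridgeheads, C1 and C2, bear one hydrogen and the bridging oxygen. Between them runs a further bridge, in which C8 is bonded to C1 and C4 is bonded to C2, with a double bond joining C8 and C4. Each of these two alkene carbons bears one hydrogen.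

Now the changes. Two bonds break in this step, C2-C7 and C1-C9, and these are the two links that tie the substituted alkene to the bridgeheads. C9-C7 becomes a triple bond, with the para-chlorophenyl group on C9 and the hydrogen on C7. In the other product, C2-C4 rises to a double bond, C8-C1 rises to a double bond, and C4-C8 drops to a single bond. The oxygen stays bonded to C1 and C2, now in a five-membered ring of four carbons and one oxygen.

Counted from the reactant at its lowest located minimum: electronic energies, gas phase, geometries from B3LYP-D3(BJ)/def2-SVP throughout. 34.8 kcal/mol at B3LYP/def2-SVP, 35.3 kcal/mol at B3LYP-D3(BJ)/def2-SVP: this step's barrier moves by +0.5 kcal/mol between the two. Among the 193 steps of its class computed alike the median move is 0.0 kcal/mol; between -0.5 kcal/mol and +0.7 kcal/mol lie eight of ten: this step lies inside that span. Between B3LYP/def2-SVP and B3LYP-D3(BJ)/def2-SVP the class's median move is small, 0.0 kcal/mol: on a next step of this class computed alike it is the allowance that counts: 0.7 kcal/mol around the barrier at B3LYP/def2-SVP with the median added, as in eight of ten or more of these steps. This step's own sum, 34.8 kcal/mol, misses its barrier at B3LYP-D3(BJ)/def2-SVP by 0.5 kcal/mol: within the allowance; with nothing added the two barriers lie 0.5 kcal/mol apart; this step is one of the 193 steps counted.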